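Student: When these two molecules join into a ring, where along the path does each new bond appear, and how high is the climb?

Let us start at the reactant end, where every bond is still as drawn. One partner is `N[C:6](N)=[N:4]O`. Its carbon C6 carries two amino groups and is doubly bonded to N4, and N4 in turn bears a hydroxyl group. The other partner is `C[C:5](N)=[O:1]`. Its carbon C5 carries a methyl group and an amino group and is doubly bonded to O1. The product is `C[C:5]1(N)[O:1][C:6](N)(N)[N:4]1O`, a ring of four atoms in which C5, O1, C6 and N4 are joined in that sequence.

Reading the two sides against each other tells us what has to happen. C5-N4 forms. O1-C6 forms. C5-O1 drops to a single bond, and C6-N4 drops to a single bond as well. All the substituents stay on the atoms that held them at the start. The four reacting atoms form a ring of four atoms at the transition state, so each of them takes part in the change.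

That leaves open questions which the drawings cannot settle. Do the two new bonds grow side by side, or one after the other? Where on the path does the energy reach its top? How high is that top?

Two conventions are needed to read what comes next. On the bonds, by bond order is meant the Wiberg bond order in the IAO basis. On the energies, the level is B3LYP-D3(BJ)/def2-SVP in the gas phase and the energies are given in electronic energy, unless something else is named; a barrier is counted from the complex of the two partners.

Now walk along the path. At the opening stop, look at the two pairs of atoms that must become bonded and ask how close each pair stands: at 25% of the stretch of the path in which the bonds change the electronic energy at B3LYP-D3(BJ)/def2-SVP in the gas phase is 44.1 kcal/mol above the complex of the two partners, with C5-N4 at 1.89 Å (bond order 0.37), O1-C6 at 2.59 Å (0.01).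

From here, keep your eye on the oxygen and on C6, and on what the energy does as you move on. Where is the top? In the calculation, the transition state lies at 48% of the stretch of the path in which the bonds change. The height of that top is a barrier in electronic energy above the complex of the two partners at B3LYP-D3(BJ)/def2-SVP in the gas phase that comes to 50.5 kcal/mol. A second treatment of the same geometries yields a barrier in electronic energy above the complex of the two partners at ωB97M-V/def2-TZVP//B3LYP-D3(BJ)/def2-SVP in the gas phase that comes to 47.9 kcal/mol.

Past the top, look again at the same two pairs of atoms, on the product side of the path: at 75% of the stretch of the path in which the bonds change the electronic energy at B3LYP-D3(BJ)/def2-SVP in the gas phase is 47.6 kcal/mol above the complex of the two partners, with C5-N4 at 1.48 Å (bond order 0.90), O1-C6 at 1.94 Å (0.40).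

Set the lengths and bond orders of the two stops next to each other yourself, pair by pair. That leaves your question about the sequence of the new bonds, and the computed bond orders decide it: along the path O1-C6 lags behind C5-N4.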